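`[CH2:5]=[N+:6]=[N-:9].C[C:8]#[C:2]c1ccccn1`

The ring in which the bonds change has five atoms at the transition state: C5, N6 and N9 of `[CH2:5]=[N+:6]=[N-:9]`, with C8 and C2 of an alkyne. In the 2-pyridyl member that alkyne is `C[C:8]#[C:2]c1ccccn1`, and the reaction as drawn is `[CH2:5]=[N+:6]=[N-:9].C[C:8]#[C:2]c1ccccn1>>C[C:8]1=[C:2](c2ccccn2)[N:9]=[N:6][CH2:5]1`. The difluoromethyl member differs in one group alone: its alkyne is `C[C:8]#[C:2]C(F)F`, and its reaction is `[CH2:5]=[N+:6]=[N-:9].C[C:8]#[C:2]C(F)F>>C[C:8]1=[C:2](C(F)F)[N:9]=[N:6][CH2:5]1`. Two bonds form in each, C5-C8 and N9-C2, while C5-N6 drops to a single bond and C2-C8 drops from a triple to a double bond. The varied group stands on C2, an atom that gains a bond, and the methyl group on C8 is common to both members.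

How high is the barrier with each group on C2? And how far have N9-C2, the new bond at the carbon that carries the group, and C5-C8 come at the transition state?

Unless the sentence names something else, read every energy as electronic energy at ωB97M-V/def2-TZVP on geometries from B3LYP-D3(BJ)/def2-SVP in the gas phase and every barrier as measured from the complex of the two partners. For this pair, going from the difluoromethyl member to the 2-pyridyl member raises the barrier in electronic energy above the complex of the two partners at ωB97M-V/def2-TZVP//B3LYP-D3(BJ)/def2-SVP in the gas phase by 3.2 kcal/mol, from 19.0 kcal/mol to 22.2 kcal/mol.

The two transition states come next. By bond order is meant the Wiberg bond order in the IAO basis, at B3LYP-D3(BJ)/def2-SVP. Taking N9-C2 and then C5-C8 across the pair, the two members are about the same in the mean share of their change in bond order that the two forming bonds have made, the share of its change in bond order that C5-C8 has made and the share of its change in bond order that N9-C2 has made, all at the transition state. Within the 2-pyridyl member, at the transition state of the 2-pyridyl member, N9-C2 is less advanced than C5-C8.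

How evenly do the two new bonds change in each member? The synchronicity at the transition state of the 2-pyridyl member, 0.69, is smaller than that at the transition state of the difluoromethyl member, 0.81. As for the place of the saddle point on the path, the transition state is early in both members.

Where does the step end? The reaction energy in electronic energy between the minima at the two ends of the path at ωB97M-V/def2-TZVP//B3LYP-D3(BJ)/def2-SVP in the gas phase for the difluoromethyl member, -54.7 kcal/mol, and that for the 2-pyridyl member, -54.8 kcal/mol, are about the same.

The two barriers can also be read at the method that supplied the geometries. The 2-pyridyl member has a barrier for the 2-pyridyl member of 20.5 kcal/mol in electronic energy above the complex of the two partners at B3LYP-D3(BJ)/def2-SVP in the gas phase. The difluoromethyl member has a barrier for the difluoromethyl member of 17.8 kcal/mol in electronic energy above the complex of the two partners at B3LYP-D3(BJ)/def2-SVP in the gas phase.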